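`COC(=O)[c:5]1[n:9][n:11][cH:1][n:3][n:8]1.CCO[C:7]#[CH:4]`

Note to self: read the drawing before anything else. C5 carries the ester group, and C1 carries only hydrogen. Each of these two ring carbons has two ring nitrogens as neighbours: N8 and N9 on C5, N3 and N11 on C1. On the alkyne, C7 carries the ethoxy group through its oxygen, and C4 is the terminal carbon with its hydrogen.

The step as drawn: `COC(=O)[c:5]1[n:9][n:11][cH:1][n:3][n:8]1.CCO[C:7]#[CH:4]>>CCO[C:7]1=[CH:4][C@:5]2(C(=O)OC)[N:9]=[N:11][C@H:1]1[N:3]=[N:8]2`

As drawn, from left to right, this step is a Diels-Alder reaction of an azine with an alkyne.

Two bonds form, C5-C4 and C1-C7, so C5 and C1 become the bridgehead carbons of the bicyclic product. Three bridges link them there: N9 with N11, N8 with N3, and C4 with C7, each drawn as a double bond. The ester group stays on C5 and the ethoxy group stays on C7.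

From these structures alone, the forecaster reasoned that the oxygen lone pair would make C4 the nucleophilic end of the alkyne and C7 the electron-poor end. It reasoned, mistakenly, that the ester group would make C5 the more electrophilic ring carbon and that C1 would be less activated; as a π acceptor, the ester makes the far ring carbon, C1, the more electrophilic one. The forecaster concluded that C4 should pair with C5, so C5-C4 should change before C1-C7. One transition state should carry the whole step, with no discrete intermediate on the way. The forecaster argued that the step would be strongly exothermic, so the transition state should lie early. It expected a small frontier-orbital gap between the two partners, so the barrier should be modest.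

Now the calculation. What follows is electronic energy at B3LYP-D3(BJ)/def2-SVP in the gas phase, with each barrier counted from the complex of the two partners, wherever nothing else is named. By bond order is meant the Wiberg bond order in the IAO basis, by charge the IAO charge.

The two bonds to watch along the path are C5-C4 and C1-C7. The point at 3% of the stretch of the path in which the bonds change has an electronic energy at B3LYP-D3(BJ)/def2-SVP in the gas phase of 10.1 kcal/mol above the complex of the two partners, with 2.47 Å for C5-C4 (bond order 0.09), 2.79 Å for C1-C7 (0.04).

Where does the transition state lie? The transition state lies at 37% of the stretch of the path in which the bonds change. For C5-C4 and C1-C7, the point at 37% of the stretch of the path in which the bonds change has an electronic energy at B3LYP-D3(BJ)/def2-SVP in the gas phase of 18.2 kcal/mol above the complex of the two partners, with 2.02 Å for C5-C4 (bond order 0.41), 2.47 Å for C1-C7 (0.17).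

How high is the barrier? The climb comes out as a 21.5 kcal/mol barrier at ωB97M-V/def2-TZVP//B3LYP-D3(BJ)/def2-SVP in the gas phase, in electronic energy, above the complex of the two partners, beside an 18.2 kcal/mol barrier at B3LYP-D3(BJ)/def2-SVP in the gas phase, in electronic energy, above the complex of the two partners. The blind forecast of 13.0 kcal/mol for the barrier in electronic energy above the complex of the two partners at B3LYP-D3(BJ)/def2-SVP in the gas phase lies 5.2 kcal/mol under the calculated value.

How far have the forming bonds come at that point? The blind forecast that the transition state would be early holds: at the transition state the two forming bonds stand, on average, at 28% of their change in bond order; under 40% counts as early and over 60% as late, so it is early; the per cent of the stretch measures something else, the place on the way.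

Do C5-C4 and C1-C7 change together or one after the other? The blind forecast that C5-C4 would change before C1-C7 along the path holds: along the path C5-C4 changes before C1-C7. Bond by bond, C5-C4 has made half of its change by 44% of the stretch of the path in which the bonds change, and C1-C7 has made half of its change by 67% of that stretch.

On the shape of the path, the blind forecast that the path would run in one stage holds: the path runs in one stage.

The point at 37% of the stretch of the path in which the bonds change is not the path's end: its energy stands 60.7 kcal/mol above the minimum at the product end of the path. The step has a -42.5 kcal/mol reaction energy at B3LYP-D3(BJ)/def2-SVP in the gas phase, in electronic energy, between the minima at the two ends of the path.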